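Notes on the triazine plus alkene step, for later. What sits where, straight from the drawing: `[cH:10]1[cH:4][n:9][n:7][cH:5][n:8]1.C[C:11](C1CC1)=[CH2:2]>>C[C@:11]1(C2CC2)[C@H:4]2[CH:10]=[N:8][C@H:5]([N:7]=[N:9]2)[CH2:2]1`. The triazine `[cH:10]1[cH:4][n:9][n:7][cH:5][n:8]1` has three ring carbons, C4, C5 and C10, and each of them carries one hydrogen and nothing else. The ring nitrogens are N9 and N7, bonded to each other, and N8, which stands alone between C5 and C10. So C4 has N9 and C10 as neighbours, while C5 sits between two nitrogens, N7 and N8. Going round the ring either way, two atoms separate C4 from C5: N9 and N7 on one path, C10 and N8 on the other.

The alkene `[CH2:2]=[C:11](C)C1CC1` has two different ends. C2 is a plain methylene end with two hydrogens, and C11 carries a methyl group and a cyclopropyl ring.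

The product `C[C@@:11]1(C2CC2)[CH2:2][C@@H:5]2[N:8]=[CH:10][C@H:4]1[N:9]=[N:7]2` tells which ends meet. C4 is now bonded to C11 and C5 to C2, so the carbon bearing the methyl and cyclopropyl groups goes to the ring carbon beside N9, and the methylene end goes to the ring carbon flanked by N7 and N8. Two bonds must form: C4-C11 and C5-C2. Nothing leaves in this step: every atom of both reactants is still there in the product. The result is a bridged bicycle with C4 and C5 as bridgeheads, each still holding its hydrogen, and three two-atom bridges between them: N9 and N7, C10 and N8, C11 and C2. C11 ends up a quaternary carbon, bonded to the methyl group, the cyclopropyl ring, C4 and C2. The cyclopropyl ring stays intact as drawn, and so does the methyl group.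

Each number in a solvent rests on single points at the gas-phase geometries, in electronic energy at B3LYP-D3(BJ)/def2-SVP, and is set against the gas phase; the barrier is counted from the complex of the two partners; up to 0.5 kcal/mol counts as about the same. For this cycloaddition the calculation gives a barrier of 22.4 kcal/mol in the gas phase. The conductor-like model lowers the barrier by 1.7 kcal/mol in acetonitrile and lowers it by 0.9 kcal/mol in toluene. SMD lowers the barrier by 0.7 kcal/mol in acetonitrile and raises it by 0.7 kcal/mol in toluene. For toluene SMD leaves the barrier 1.6 kcal/mol above the conductor-like model's, the larger of the two gaps between the models. Charges are IAO charges. The labelled atoms are the ring atoms of the triazine, C4, N9, N7, C5, N8 and C10, and the alkene carbons C11 and C2: at them C4-C11 and C5-C2 form, C11-C2 drops to a single bond, N9-N7 and C10-N8 rise to double bonds, and C4-N9, N7-C5, C10-C4 and C5-N8 drop to single bonds. Signs aside, the labelled atoms bear about as much charge at the transition state as at the reactant end of the path. Of every 100 steps computed alike whose labelled atoms bear about as much charge, signs aside, at the transition state, acetonitrile in the conductor-like model lowers the barrier in 54, leaves it about the same in 33 and raises it in 13: this step is one of the 54 with the lower barrier; in SMD acetonitrile lowers this step's barrier.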